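Here is the problem as it is set. The reaction is `C[O:3][CH:5](N)[CH2:2][N:9](C)O>>C[O:3][CH2:2][CH:5](N)[N:9](C)O`, a step in which one molecule rearranges to one isomer. How high is the barrier, and where does the transition state stand between the two sides? For the convention of the answer, barriers are counted from the reactant as the data set optimised it on its own; unless something else is named they are given in electronic energy, in the gas phase, at B3LYP-D3/TZVP. The saddle point and the energies, at B3LYP-D3/TZVP, come from the RGD1 data set, which assigned the saddle point to this reaction with a trained classifier and reports no path followed from it at a DFT level; ours, on the data set's geometries, are the bond orders and charges, at B3LYP-D3(BJ)/def2-SVP.

Begin with the drawn structures. In the reactant O3, the methoxy oxygen, is bonded to C5, the carbon that also bears the amino group. N9, the nitrogen carrying a methyl and a hydroxyl group, is bonded to the methylene carbon C2. C5 and C2 are neighbours in both structures. In the product the two groups have swapped carbons. C5-O3 breaks and C2-N9 breaks, while C2-O3 forms and C5-N9 forms. The four reacting atoms make a ring of four at the saddle point.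

What would one expect for the height? The forecaster reasoned that a swap of this kind should be costly, since both migrating atoms would have to bridge the two carbons at once. It reasoned that the lone pairs on the oxygen and the nitrogen should help to bind such a bridged arrangement. The forecaster thought that the amino group would support any positive character on C5 as the oxygen leaves, so the cost should be partly recovered. The calculation gives a 77.0 kcal/mol barrier in electronic energy at B3LYP-D3/TZVP in the gas phase (above the reactant as the data set optimised it on its own). On the height, the blind forecast of 52.0 kcal/mol for the barrier in electronic energy at B3LYP-D3/TZVP in the gas phase (above the reactant as the data set optimised it on its own) was 25.0 kcal/mol too low.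

The next question is how the two sides compare in energy. Both sides hold the same kinds of groups, an amino carbon with one heteroatom and a methylene carbon with the other. The calculation gives a reaction energy of 2.9 kcal/mol in electronic energy at B3LYP-D3/TZVP in the gas phase (between the molecules of the two sides, each as the data set optimised it on its own). For the way back it gives a 74.1 kcal/mol reverse barrier in electronic energy at B3LYP-D3/TZVP in the gas phase (above the product as the data set optimised it on its own).

Now the two breaking bonds at the saddle point. The forecaster expected both to be stretched but not severed. It reasoned that C5-O3 should be the shorter of the two, because a carbon-oxygen bond would be shorter to begin with and because, it mistakenly thought, the amino group should keep the oxygen close, when in fact that group's lone pair loosens the bond and helps the oxygen leave. The geometry of the saddle point shows C5-O3 at 2.21 Å at the transition state and C2-N9 at 2.08 Å. On the carbon-oxygen distance, the forecast of 1.98 Å for C5-O3 was 0.23 Å too short. On the carbon-nitrogen distance, the forecast of 2.05 Å for C2-N9 was 0.03 Å too short, which counts as a hit. The two forming contacts are C2-O3 at 1.89 Å and C5-N9 at 2.44 Å.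

How far has each bond come in the picture at the saddle point? Here the charges are IAO charges and the bond orders are of Wiberg's kind, in the IAO basis, at B3LYP-D3(BJ)/def2-SVP on the data set's geometries. For the breaking pair, C5-O3 has made 83% of its change in bond order at the transition state, and C2-N9 has made 65% of its change in bond order. For the forming pair, C2-O3 has made 40% of its change in bond order, and C5-N9 has made 15% of its change in bond order. On the two bonds at C5, at the transition state, C5-O3 is further along than C5-N9. On the two bonds at C2, at the transition state, C2-O3 is less advanced than C2-N9. The spread among the four bonds is expressed as a synchronicity of 0.69 at the transition state. The atom that stands between a breaking and a forming bond on the amino side is C5 with a charge of 0.13 e at the transition state, and the departing oxygen is O3 with a charge of -0.54 e. For the position of the saddle point, on average the four forming and breaking bonds stand at 51% of their change in bond order.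

The answer: a barrier of 77.0 kcal/mol in electronic energy at B3LYP-D3/TZVP in the gas phase (above the reactant as the data set optimised it on its own); a central transition state.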